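`C[C:3]([CH3:1])=[CH:5][C-:4](C)[N+:8]#[C:2]C1OCCO1`

Look at the left-hand structure and begin with the atoms that react. C1 is a methyl carbon on C3; C3 carries a second methyl group and is double-bonded to C5. C5 is bonded to C4, which has a methyl group of its own and the formal negative charge. C4 is joined to the positively charged N8, and N8 is triple-bonded to C2. You will see that C2 has no hydrogen as drawn; it bears a five-membered ring with two oxygen atoms, attached through the ring carbon between those oxygens. Here is the whole step: `C[C:3]([CH3:1])=[CH:5][C-:4](C)[N+:8]#[C:2]C1OCCO1>>C[C:3](=[CH2:1])/[CH:5]=[C:4](C)\[N:8]=[CH:2]\C1OCCO1`

The step drawn here, read from left to right, is a [1,6] shift of hydrogen from a methyl group, cis to the dipole on the far carbon of the vinyl group, to the nitrile carbon of a C-vinyl nitrile ylide, giving a 2-azatriene.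

What has to change? H1-C1 breaks and H1-C2 forms. C1-C3 rises to a double bond, C5-C4 rises to a double bond, N8-C2 drops to a double bond, and C3-C5 drops to a single bond.

So what do you want to ask? How high is the barrier, what is the reaction energy, and how far do these numbers differ from level to level? The saddle point and the minima on both sides were optimised at B3LYP-D3(BJ)/def2-SVP in the gas phase, and every other level you meet here is a single point on those structures. Unless the sentence names something else, read every energy as electronic energy at B3LYP-D3(BJ)/def2-SVP in the gas phase and every barrier as measured from the reactant at its lowest located minimum.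

For the passage of H1 from C1 to C2, the calculation finds a barrier of 12.3 kcal/mol at B3LYP-D3(BJ)/def2-SVP in the gas phase, in electronic energy, above the reactant at its lowest located minimum. The step as a whole comes out with a -21.0 kcal/mol reaction energy at B3LYP-D3(BJ)/def2-SVP in the gas phase, in electronic energy, between the reactant and the product, each at its lowest located minimum.

Now take B3LYP/6-31G(d), where you have a barrier of 15.9 kcal/mol at B3LYP/6-31G(d)//B3LYP-D3(BJ)/def2-SVP in the gas phase, in electronic energy, above the reactant at its lowest located minimum. The step as a whole has a -22.9 kcal/mol reaction energy at B3LYP/6-31G(d)//B3LYP-D3(BJ)/def2-SVP in the gas phase, in electronic energy, between the reactant and the product, each at its lowest located minimum. And the shift? With B3LYP-D3(BJ)/def2-SVP as the reference, B3LYP/6-31G(d)//B3LYP-D3(BJ)/def2-SVP gives a barrier, counted from the reactant at its lowest located minimum, that is 3.6 kcal/mol higher, in electronic energy in the gas phase.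

Two levels keep the basis set of the optimisation and change the functional. The first is PBE0-D3(BJ)/def2-SVP, which brings a barrier of 10.5 kcal/mol at PBE0-D3(BJ)/def2-SVP//B3LYP-D3(BJ)/def2-SVP in the gas phase, in electronic energy, above the reactant at its lowest located minimum. For the whole step, you get a -20.7 kcal/mol reaction energy at PBE0-D3(BJ)/def2-SVP//B3LYP-D3(BJ)/def2-SVP in the gas phase, in electronic energy, between the reactant and the product, each at its lowest located minimum. With B3LYP-D3(BJ)/def2-SVP as the reference, PBE0-D3(BJ)/def2-SVP//B3LYP-D3(BJ)/def2-SVP gives a barrier, counted from the reactant at its lowest located minimum, that is 1.8 kcal/mol lower, in electronic energy in the gas phase.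

The second is ωB97X-D/def2-SVP, with a barrier of 12.6 kcal/mol at ωB97X-D/def2-SVP//B3LYP-D3(BJ)/def2-SVP in the gas phase, in electronic energy, above the reactant at its lowest located minimum. Its figure for the whole step is a -21.7 kcal/mol reaction energy at ωB97X-D/def2-SVP//B3LYP-D3(BJ)/def2-SVP in the gas phase, in electronic energy, between the reactant and the product, each at its lowest located minimum. With B3LYP-D3(BJ)/def2-SVP as the reference, ωB97X-D/def2-SVP//B3LYP-D3(BJ)/def2-SVP moves the barrier, counted from the reactant at its lowest located minimum, by no more than 0.3 kcal/mol, in electronic energy in the gas phase: the two values count as about the same.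

What remains? The last level has another functional and another basis set, and it brings a barrier of 15.2 kcal/mol at M06-2X/def2-TZVP//B3LYP-D3(BJ)/def2-SVP in the gas phase, in electronic energy, above the reactant at its lowest located minimum. For the whole step, you read a -24.8 kcal/mol reaction energy at M06-2X/def2-TZVP//B3LYP-D3(BJ)/def2-SVP in the gas phase, in electronic energy, between the reactant and the product, each at its lowest located minimum. With B3LYP-D3(BJ)/def2-SVP as the reference, M06-2X/def2-TZVP//B3LYP-D3(BJ)/def2-SVP gives a barrier, counted from the reactant at its lowest located minimum, that is 2.9 kcal/mol higher, in electronic energy in the gas phase.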